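A: Take the drawing. `[Pd+:5](<-[P:3](c1ccccc1)(c1ccccc1)c1ccccc1)(<-[OH:1][B-:2](O)(O)[c:6]1ccc(F)cc1)[c:4]1cc(nc2n1nc(n2)SCc1ccccc1)C>>[Pd:5](<-[OH:1][B:2](O)O)(<-[P:3](c1ccccc1)(c1ccccc1)c1ccccc1)([c:6]1ccc(F)cc1)[c:4]1n2nc(SCc3ccccc3)nc2nc(c1)C` From the far end, a benzyl group sits on sulfur, and that sulfur sits on a five-membered ring with three nitrogens. This ring is fused to a six-membered ring bearing a methyl group, and C4 of that ring is bonded to Pd5.

B: What else does Pd5 hold?

A: The phosphine is triphenylphosphine, bound through P3. O1 is bonded to Pd5 as well, and B2 carries O1, further hydroxyl groups and the para-fluorophenyl ring through C6. The drawing leaves it out, but C6 bridges B2 and Pd5 from the start.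

B: What moves?

A: C6 leaves B2 for Pd5. In kind, the step is a transmetalation from boron to palladium.

B: Pd5, O1, B2 and C6 form a ring at the outset. This is one step of the cycle, from a complex taken as already formed.

B: Where do the values come from?

A: The neural network potential OrbMol v2 gave structures and energies.

B: A forecast came first, written from the drawing alone.

A: The forecaster saw a cationic metal made strongly electrophilic by the electron-poor fused ring, with a bridge already in place, and judged that little reorganisation was needed. The para-fluoro ring seemed slightly less nucleophilic than plain phenyl, yet the boronate still pushed electron density through its bond to C6. The main cost was placed in stretching that bond while C6 entered the site opposite P3, and the barrier was called moderate. The saddle point was pictured as fairly late, with a real contact shared by metal, carbon and boron. The step was expected to run clearly downhill, as charge separation vanished and a strong metal-aryl bond formed. Some of that gain was thought lost to the crowded pair of aryl groups and the weak donor O1, with hydroxyl contacts to a ring nitrogen perhaps giving a little back.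

B: What did the calculation give for the geometry?

A: The potential mimics ωB97M-V with def2-TZVPD. Around Pd5, C6 faces P3 and O1 faces C4 in the transition state. At the transition state Pd5-C6 stands at 2.15 Å; it is 2.30 Å in the first minimum and 2.03 Å in the second minimum. The forecast of 2.22 Å for the forming bond at the transition state ended up 0.07 Å too long. C6-B2 goes from 1.65 Å in the first minimum to 1.95 Å at the saddle point. On the breaking bond at the saddle point the forecaster gave 1.86 Å, which is 0.09 Å too short. B2-O1 comes to 1.49 Å in the transition state, against 1.55 Å in the first minimum and 1.40 Å in the second minimum. Pd5-O1 is 2.09 Å in the first minimum and 2.12 Å at the saddle point. In the first minimum the angle C4-Pd5-O1 is 174°, at the transition state 166°, in the second minimum 176°. In the first minimum Pd5-P3 is 2.25 Å, at the transition state 2.30 Å, in the second minimum 2.37 Å.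

B: And the energy?

A: Energies are gas-phase electronic energy, counted from the starting minimum, except where stated. The step carries a barrier of 12.1 kcal/mol in electronic energy. The path started from one starting conformer. Beside it stands a free energy barrier of 10.9 kcal/mol at 298 K (low modes treated after Grimme). The forecast of 12.0 kcal/mol for the barrier in electronic energy was 0.1 kcal/mol too low.

B: Where does it end?

A: Counted from the start, the final form is 9.5 kcal/mol lower in electronic energy. In free energy at 298 K the end lies at -11.0 kcal/mol against the start. That leaves 21.6 kcal/mol in electronic energy for the reverse step. The forecast of -14.0 kcal/mol for end minus start in electronic energy turned out 4.5 kcal/mol too low.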